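In `COC(=O)[C:4]1=[CH:1][C@@H:6]2[C@@H](C=O)[C@H](C)[C@H:8]1[O:5][C:2]2=O>>COC(=O)[C:4]1=[CH:8][C@@H](C)[C@H](C=O)[CH:6]=[CH:1]1.O=[C:2]=[O:5]`, C6-C2 and C8-O5 have to break, while C6-C1, C4-C8 and O5-C2 each rise to a double bond and C1-C4 drops to a single bond.

The step drawn here, read from left to right, is a retro-Diels-Alder loss of carbon dioxide from the bicyclic adduct of a 2-pyrone and an alkene.

The reactant is a bicyclic lactone with C6 and C8 as its bridgeheads, each bearing one hydrogen. Three two-atom bridges join these bridgeheads. In the lactone bridge, C2 is a carbonyl carbon attached to C6 and carrying an exocyclic oxygen, and O5 is the ring oxygen attached to C8. In the alkene bridge, C1 stands on C6 and bears one hydrogen, while C4 stands on C8 and bears the methyl ester group. In the saturated bridge, the carbon attached to C6 carries a formyl group and the carbon attached to C8 a methyl group. The carbon ring that remains is a six-membered conjugated diene: C6 and C8 are the ends of the diene, each with its one hydrogen, and C1 and C4 are its inner carbons, with the methyl ester group on C4. The lactone bridge departs as carbon dioxide, in which C2 bears O5 and the former carbonyl oxygen as its two double-bonded oxygens.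

On geometries from B3LYP-D3(BJ)/def2-SVP throughout: electronic energies in the gas phase, with barriers from the reactant at its lowest located minimum.

At B3LYP-D3(BJ)/def2-SVP this step's barrier is 31.8 kcal/mol, at B3LYP-D3(BJ)/def2-TZVP 29.2 kcal/mol: a move by -2.6 kcal/mol.

For that change the class's median is -2.4 kcal/mol over 244 steps computed alike; eight of ten lie between -3.0 kcal/mol and -1.9 kcal/mol; this step lies inside that span.

The barrier at B3LYP-D3(BJ)/def2-TZVP of a next step computed alike is estimated by its barrier at B3LYP-D3(BJ)/def2-SVP with the class's median added, give or take 0.6 kcal/mol: eight of ten or more of the counted steps lay inside.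

For this step the sum of 31.8 kcal/mol and the median is 29.4 kcal/mol; the barrier at B3LYP-D3(BJ)/def2-TZVP is 29.2 kcal/mol, 0.2 kcal/mol away, within the allowance; without the median the distance is 2.6 kcal/mol.

The 244 steps counted include this step. This step's barrier is better taken from ωB97M-V/def2-TZVP, which on the same geometries gives 38.1 kcal/mol.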